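What happens to this bicyclic molecule along its reaction path, and how high is the barrier?

Let us take it slowly and begin with the step as drawn: `CO[C@:7]12[CH:8]=[CH:10][C@H:5]([O:4][C:6]1=O)[C:9](c1cccs1)=[CH:11]2>>CO[c:7]1[cH:8][cH:10][cH:5][c:9](-c2cccs2)[cH:11]1.O=[C:6]=[O:4]`. C7 carries the methoxy group and is bonded to the carbonyl carbon C6. C5 carries a hydrogen and is bonded to the ring oxygen O4, and its neighbour C9 bears the thiophene ring. C6 and O4 form a bridge between C7 and C5. The atoms C7, C8, C10, C5, C9 and C11 make up a six-membered carbon ring, and it holds two double bonds, C8-C10 and C11-C9. As drawn, from left to right, this step is a retro-Diels-Alder loss of carbon dioxide from the bicyclic adduct of a 2-pyrone and an alkyne. Two bonds break, C7-C6 and C5-O4. The bridge leaves as carbon dioxide, and the six carbon atoms remain as a benzene ring that still has its methoxy group on C7 and its thiophene ring on C9.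

Now think as a forecaster would who has only these structures. The forecaster reasoned that the methoxy oxygen could donate into C7 as C7-C6 lengthens, so C7-C6 should stretch first. It reasoned that the oxygen end of the bridge would be reluctant to loosen until the carbon end had begun to depart. The forecaster expected one transition state and no intermediate, with C5-O4 following C7-C6. The forecaster expected a strongly downhill step, since a benzene ring and carbon dioxide would both form. It reasoned that the transition state should therefore look like the reactant and count as early. The forecaster argued that the barrier should come from having to start breaking two bonds.

Now the calculation. The level is B3LYP-D3(BJ)/def2-SVP in the gas phase and the energies are given in electronic energy, unless something else is named; a barrier is counted from the minimum at the reactant end of the path. Bond orders are Wiberg bond orders in the IAO basis.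

The two bonds to watch are C7-C6 and C5-O4. At 24% of the stretch of the path in which the bonds change the electronic energy at B3LYP-D3(BJ)/def2-SVP in the gas phase is 12.3 kcal/mol above the minimum at the reactant end of the path, with C7-C6 at 1.74 Å (bond order 0.67), C5-O4 at 1.77 Å (0.63).

Where does the transition state lie? The transition state lies at 33% of the stretch of the path in which the bonds change. The blind forecast that the transition state would be early holds: judged by how far the bond changes have come at the transition state, 39% on average (under 40% early, over 60% late), the transition state is early; the per cent of the stretch says where it lies on the way, which is another measure.

Next, the height of this saddle point. The calculation offers an 18.5 kcal/mol barrier in electronic energy above the minimum at the reactant end of the path at ωB97M-V/def2-TZVP//B3LYP-D3(BJ)/def2-SVP in the gas phase. The path itself has a 13.8 kcal/mol barrier in electronic energy above the minimum at the reactant end of the path at B3LYP-D3(BJ)/def2-SVP in the gas phase. The blind forecast of 26.0 kcal/mol for the barrier in electronic energy above the minimum at the reactant end of the path at B3LYP-D3(BJ)/def2-SVP in the gas phase came out 12.2 kcal/mol too high.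

Do C7-C6 and C5-O4 change together or one after the other? The blind forecast that C7-C6 would change before C5-O4 along the path has the numbers leaning against it: the bond lengths and bond orders put C5-O4 ahead, though not by enough on every measure for a firm call.

How many stages does the path have? The forecast that the path would run in one stage holds: the path has a single stage.

Let us look once more at C7-C6 and C5-O4, now beyond the saddle point. At 48% of the stretch of the path in which the bonds change the electronic energy at B3LYP-D3(BJ)/def2-SVP in the gas phase is 9.7 kcal/mol above the minimum at the reactant end of the path, with C7-C6 at 1.94 Å (bond order 0.39), C5-O4 at 1.97 Å (0.29).

At 48% of that stretch the path is not yet at its end: the energy there lies 67.2 kcal/mol above the minimum at the product end of the path. The step as a whole has a reaction energy in electronic energy between the minima at the two ends of the path at B3LYP-D3(BJ)/def2-SVP in the gas phase that comes to -57.5 kcal/mol.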